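Across `[NH:6]=[CH2:2].C[C:3](N)([CH:7]=O)[NH2:8]>>[H]/[N:8]=[C:3](/C)N.O=[CH:7][CH2:2][NH2:6]`, C2-C7 and N6-H8 have to form, and C7-C3 and H8-N8 have to break. The steps classed with this one are steps that start from two molecules, taken from a public data set and computed anew; they share one pattern of bonds with it: a carbon-carbon bond forms, a hydrogen-nitrogen bond forms, a carbon-carbon bond breaks, a hydrogen-nitrogen bond breaks, a carbon-nitrogen single bond becomes a double bond and a carbon-nitrogen double bond becomes a single bond. For the class it counts which bonds change and which of them share an atom, nothing else in the molecules; no member has more than 10 non-hydrogen atoms. The imine `[NH:6]=[CH2:2]` has a double bond from C2, a methylene end, to N6, which carries one hydrogen. The aldehyde `C[C:3](N)([CH:7]=O)[NH2:8]` carries its formyl carbon C7 on C3, and C7 bears one hydrogen and a double bond to oxygen. Besides C7, C3 bears a methyl group, an amino group and a further amino group whose nitrogen is N8. N8 carries two hydrogens, and one of them is H8. In the same step C3-N8 rises to a double bond and C2-N6 drops to a single bond. At the saddle point the reacting atoms C2, C7, C3, N8, H8 and N6 form a ring of six atoms. The amidine `[H]/[N:8]=[C:3](/C)N` is new at C3, which now bears the methyl group, the amino group and a double bond to N8, and N8 carries one hydrogen. In the other product, `O=[CH:7][CH2:2][NH2:6]`, C2 now bears C7 and two hydrogens alongside N6, and N6 is an amino nitrogen carrying the former H8. The two barriers are taken from the separated molecules; one level serves throughout, B3LYP-D3(BJ)/def2-SVP in the gas phase, for geometries and harmonic frequencies too; in this class two molecules meet at the saddle point. To the electronic barrier is added the change in zero-point energy, the energy that a molecule's vibrations keep even at absolute zero. This step's barrier is 33.8 kcal/mol in electronic energy and 33.4 kcal/mol with zero-point energy: a correction of -0.4 kcal/mol. 91 steps of the class are counted: their median correction is -1.6 kcal/mol, and four of five run from -3.0 kcal/mol to -0.1 kcal/mol; this step's correction lies inside that range. An estimate for a further step of the class: its electronic barrier with 1.6 kcal/mol taken off, give or take 1.5 kcal/mol; at least four counted steps in five bear that out. Tried on this step: 33.8 kcal/mol with 1.6 kcal/mol taken off comes to 32.2 kcal/mol; the calculation gives 33.4 kcal/mol: 1.2 kcal/mol off, inside the margin. With the geometries unchanged, a better level, ωB97M-V/def2-TZVP, gives this step an electronic barrier of 47.6 kcal/mol.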